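`CO[C-:6]([CH:4]=[CH2:2])[N+:5]#[C:8]C>>CO[C:6]1=[CH:4][CH2:2][C:8](C)=[N:5]1`

`C[C:8]#[N+:5][C-:6](c1ccc([N+](=O)[O-])cc1)[CH:4]=[CH2:2]>>C[C:8]1=[N:5][C:6](c2ccc([N+](=O)[O-])cc2)=[CH:4][CH2:2]1`

Read from left to right, both reactions drawn here are of one class: each is a 1,5-electrocyclisation of a C-vinyl nitrile ylide.

The reacting skeleton is the same in the methoxy member and the 4-nitrophenyl member: an open chain running C2, C4, C6, N5, C8. C2 is a methylene end, joined by a double bond to C4. C4 is joined by a single bond to C6, which carries the formal negative charge. C6 is bonded to N5, which carries the formal positive charge and is joined by a triple bond to C8. C8 also carries a methyl group, which takes no part in the bond changes.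

The two ends of the chain meet: C8-C2 forms, and it is the one new bond in each reaction. Nothing breaks. C6-C4 rises to a double bond, C4-C2 drops to a single bond, and N5-C8 drops to a double bond.

Each product is a neutral five-membered ring holding one nitrogen. In it, C2 remains a methylene, now lying between C4 and C8.

The one change from member to member is the group on C6: in the methoxy member a methoxy group, bonded through its oxygen, and in the 4-nitrophenyl member a 4-nitrophenyl group, bonded through the ring carbon para to the nitro group. C6 is neither end of C8-C2. It stands at the middle of the chain, bonded to C4 and N5, one atom away from each end of the new bond.

Either member's barrier starts from the reactant at its lowest located minimum; no lower barrier is named where the two lie within 1.0 kcal/mol; the geometries come from the gas phase for both media; the barriers are given in electronic energy, all of them at B3LYP-D3(BJ)/def2-SVP.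

The methoxy member comes to a barrier of 10.1 kcal/mol in the gas phase, the 4-nitrophenyl member to one of 11.7 kcal/mol: the methoxy member has the lower barrier, by 1.6 kcal/mol.

In a conductor-like polarizable continuum model of acetonitrile one finds a barrier of 9.9 kcal/mol for the methoxy member and of 12.0 kcal/mol for the 4-nitrophenyl member, a gap of 2.1 kcal/mol with the methoxy member as the lower.

Set against the gas phase, the conductor-like model of acetonitrile moves the methoxy member's barrier by -0.2 kcal/mol and the 4-nitrophenyl member's by +0.3 kcal/mol; the gap, the 4-nitrophenyl member's barrier less the methoxy member's, goes from +1.6 kcal/mol to +2.1 kcal/mol: a move of 0.5 kcal/mol.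

Among 117 counted pairs that 104 reactions of the class form, the sizes of the moves have these medians: 0.3 kcal/mol for a barrier, 0.3 kcal/mol for a gap; for eight of ten gaps the move is 0.5 kcal/mol or less; of the 58 pairs whose gap is called in the gas phase, the order in the conductor-like model of acetonitrile is the same in 49, the reverse in none and too close to call in 9; the count takes in this pair too.

Turning to a further pair of the class, the gap in the conductor-like model of acetonitrile is estimated as the gap in the gas phase, plus or minus 0.5 kcal/mol in eight cases of ten; a barrier's own median move, 0.3 kcal/mol, does not exceed a gap's 0.3 kcal/mol; what is counted is what the change of medium does to a pair's gap, not the error of the continuum model.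

The gap of this pair moves by 0.5 kcal/mol, which lies within the 0.5 kcal/mol that covers eight cases of ten; the methoxy member has the lower barrier in the gas phase and in the conductor-like model of acetonitrile alike: the order holds.

How often such an estimate holds was counted on some computed cases of the class; for further cases it may hold less often.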